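The reactant `[H]/N=[C-:8]/[N+:5](=[N:3]/C)/[CH:4]=N/[H]` is built around N5, a nitrogen drawn with a formal positive charge and three neighbours. One neighbour is C8, a carbon with a formal negative charge that is doubly bonded to an imine nitrogen carrying hydrogen. Another is C4, a carbon bearing one hydrogen and its own double bond to an imine nitrogen. The remaining neighbour is N3, doubly bonded to N5 and carrying the methyl group. C8 and C4 are therefore both attached to N5 and have no bond to each other. In the product `[H]/N=[C:8](/[CH:4]=N/[H])\[N:5]=[N:3]\C` the formal charges are gone, C4 is attached to C8, and N5 keeps only C8 and N3 as neighbours. The step thus moves the imine-bearing carbon C4 from N5 to the adjacent carbon. The bond C8-C4 forms and the bond C4-N5 breaks.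

Several things remain open once the structures have been read. How high is the climb from the reactant? Where along the path does the transition state lie? Does the old bond to C4 give way while the new one is made, or does one change run separately from the other?

Two conventions are needed to follow the path. For the energies, barriers are counted from the minimum at the reactant end of the path; unless something else is named they are given in electronic energy, in the gas phase, at B3LYP-D3(BJ)/def2-SVP. For the bonding, the charges are IAO charges and the bond orders are of Wiberg's kind, in the IAO basis.

The place to look at the reactant end of the path is the triangle of C8, N5 and C4, and in particular the gap between the two carbons set against the bond that still holds C4 to nitrogen. The calculation finds that at 1% of the stretch of the path in which the bonds change the electronic energy at B3LYP-D3(BJ)/def2-SVP in the gas phase is 10.6 kcal/mol above the minimum at the reactant end of the path, with C8-C4 at 2.27 Å (bond order 0.03), C4-N5 at 1.46 Å (0.90).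

The next thing to locate is the top of the profile. In the computed path the transition state lies at 42% of the stretch of the path in which the bonds change. The height of the saddle point comes out as a barrier of 26.1 kcal/mol in electronic energy above the minimum at the reactant end of the path at B3LYP-D3(BJ)/def2-SVP in the gas phase. A single-point energy on the same geometries yields a barrier of 24.8 kcal/mol in electronic energy above the minimum at the reactant end of the path at ωB97M-V/def2-TZVP//B3LYP-D3(BJ)/def2-SVP in the gas phase.

Beyond the saddle point the same two distances are worth reading again, now with attention to which partner holds C4 and to the sign of the energy. On the product side, at 75% of the stretch of the path in which the bonds change the electronic energy at B3LYP-D3(BJ)/def2-SVP in the gas phase is 9.6 kcal/mol below the minimum at the reactant end of the path, with C8-C4 at 1.58 Å (bond order 0.86), C4-N5 at 2.05 Å (0.09).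

What remains is the question of sequence, which concerns how the two bond orders develop over the whole stretch. How many stages does the migration take? According to the profile, the path runs in one stage. On the relation between the breaking and the forming bond, the bond orders show that along the path C4-N5 and C8-C4 change together.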